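`CC(=O)N(C)[C:9]1=[C:4](C(F)(F)F)[N:6](C)[C:2](=[O:7])[C:1]1=O>>CC(=O)N(C)[C:9](/[C:4](C(F)(F)F)=[N:6]/C)=[C:1]=O.[C-:2]#[O+:7]`

`CC(C)(C)[C:9]1=[C:4](C(F)(F)F)[N:6](C)[C:2](=[O:7])[C:1]1=O>>CC(C)(C)[C:9](=[C:1]=O)/[C:4](C(F)(F)F)=[N:6]/C.[C-:2]#[O+:7]`

The two reactions drawn here belong to one class: read from left to right, each is a loss of carbon monoxide from a pyrrole-2,3-dione to an imidoylketene.

The acetyl(methyl)amino member and the tert-butyl member share one ring and one set of bond changes. Each reactant is a five-membered ring that holds one nitrogen and two neighbouring carbonyl groups. Around the ring run C1, C2, N6, C4 and C9: C1 and C2 are the carbonyl carbons, with O7 on C2, N6 carries a methyl group, C4 carries a trifluoromethyl group, and C9 is joined to C4 by the ring's carbon-carbon double bond. Two single bonds of the ring break, N6-C2 and C2-C1, and C2 departs with O7. The four ring atoms that stay behind open into a chain. N6-C4 rises to a double bond, the imine of the product. C1-C9 rises to a double bond, part of the ketene unit that ends in the oxygen on C1, C2-O7 rises to a triple bond, and C9-C4 drops to a single bond.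

The one group that differs stands on C9. In the acetyl(methyl)amino member, C9 bears a nitrogen that carries a methyl group and an acetyl group; in the tert-butyl member, C9 bears the central carbon of a tert-butyl group. C9 is an atom of neither breaking bond: it is next to C1, an end of C2-C1. Each member gives two products: carbon monoxide, from C2 and O7, and an imidoylketene that keeps the group on C9.

One set of geometries, from the gas phase, serves both media; the numbers compared are electronic energies at B3LYP-D3(BJ)/def2-SVP; a barrier means, for both members, the height above the reactant at its lowest located minimum; two barriers that lie 1.0 kcal/mol or less apart count as too close to call. In the gas phase one finds a barrier of 49.8 kcal/mol for the acetyl(methyl)amino member and of 51.1 kcal/mol for the tert-butyl member; the acetyl(methyl)amino member's is the lower by 1.3 kcal/mol. In a conductor-like polarizable continuum model of toluene the barrier is 51.7 kcal/mol for the acetyl(methyl)amino member and 52.9 kcal/mol for the tert-butyl member; the acetyl(methyl)amino member's is the lower by 1.2 kcal/mol. The acetyl(methyl)amino member's barrier moves by +1.9 kcal/mol from the gas phase to the conductor-like model of toluene, the tert-butyl member's by +1.8 kcal/mol; the tert-butyl member's barrier less the acetyl(methyl)amino member's makes a gap of +1.3 kcal/mol before the change and of +1.2 kcal/mol after, a move of 0.1 kcal/mol. Across 202 counted pairs of 139 reactions in this class, barriers move by 2.7 kcal/mol in the median, gaps by 0.4 kcal/mol, each taken without its sign; in eight of ten pairs the gap moves by 0.9 kcal/mol at most; of the 139 pairs whose gap is called in the gas phase, the order is kept in the conductor-like model of toluene by 134, turned round by none and too close to call for 5; this pair is one of those counted. As for a further pair of this class, take the gap in the gas phase as the estimate of the gap in the conductor-like model of toluene, usually to within 0.9 kcal/mol; a single barrier is another matter: its median move, 2.7 kcal/mol, is at least twice the gap's, 0.4 kcal/mol; these numbers are on the change of medium alone, not on how true the continuum model is. For this pair the gap's move is 0.1 kcal/mol: within the 0.9 kcal/mol of eight in ten; the acetyl(methyl)amino member has the lower barrier in the gas phase and in the conductor-like model of toluene alike: the order holds.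

How often such an estimate holds was counted on some computed cases of the class; for further cases it may hold less often.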